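In the step `F[c:5]1nc[cH:9][n:3][n:1]1.C[Si](C)(C)C[C:4]#[CH:2]>>C[Si](C)(C)C[c:4]1[cH:9]cn[c:5](F)[cH:2]1.[N:3]#[N:1]`, a fluorine atom sits on C5 and a hydrogen on C9, while the alkyne carbon C4 carries the trimethylsilylmethyl group and C2 carries a hydrogen. Partner A is `F[c:5]1nc[cH:9][n:3][n:1]1`, which bears N1, N3, C5 and C9, and partner B is `[CH:2]#[C:4]C[Si](C)(C)C`, which bears C2 and C4. The step drawn here, read from left to right, is a Diels-Alder reaction of a triazine or pyridazine with an alkyne in which dinitrogen leaves in the same kinetic step. From the saddle point the path followed at this level leads down to the aromatic ring and dinitrogen and passes the bicyclic adduct's geometry without stopping at a minimum.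

The drawn structures demand two new carbon-carbon bonds, C5-C2 and C9-C4, and the loss of the ring bonds C5-N1 and N3-C9, which frees N1 and N3 as dinitrogen. The two reacting ends of each partner carry different groups. Which new bond, the one at C5 with its fluorine or the one at C9 with its hydrogen, has the shorter distance at the saddle point, and do the two ring bonds go evenly? By bond order is meant the Wiberg bond order in the IAO basis, at B3LYP-D3(BJ)/def2-SVP.

The new bonds end up at a C5-C2 distance of 1.40 Å at the product end of the path and a C9-C4 distance of 1.41 Å. At the saddle point, C5-C2 at the transition state, 2.06 Å, is shorter than C9-C4, 2.26 Å. In terms of bond order, C5-C2 stands at 28% of its change in bond order at the transition state, and C9-C4 stands at 22% of its change in bond order. The ring bonds start out at a C5-N1 distance of 1.32 Å at the reactant end of the path and an N3-C9 distance of 1.33 Å. At the saddle point, C5-N1 at the transition state, 1.38 Å, and N3-C9, 1.38 Å, are about the same. For these two bonds, C5-N1 stands at 16% of its change in bond order at the transition state, and N3-C9 stands at 15% of its change in bond order. In the calculation, at the transition state, C5-N1 and N3-C9 are about equally far along.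

What is the sequence along the path? Along the path C5-N1 lags behind C5-C2, and along the path N3-C9 lags behind C9-C4. Along the path N3-C9 and C5-N1 change together. The path runs in two stages through a single transition state, with no minimum between them. Where does the saddle point lie between the two ends? On average the four forming and breaking bonds stand at 20% of their change in bond order at the transition state, and this is an early transition state.

How high is the climb to this point? Energies are given in free energy (harmonic, 1 M) at B3LYP-D3(BJ)/def2-TZVP//B3LYP-D3(BJ)/def2-SVP in the gas phase and a barrier is counted from the complex of the two partners, unless something else is named. The calculation gives a 31.5 kcal/mol barrier at B3LYP-D3(BJ)/def2-TZVP//B3LYP-D3(BJ)/def2-SVP in the gas phase, in free energy (harmonic, 1 M), above the complex of the two partners. Which pairing of frontier orbitals lies closer? The gap from the HOMO of partner A to the LUMO of partner B at B3LYP-D3(BJ)/def2-SVP, 8.1 eV, is larger than the gap from the HOMO of partner B to the LUMO of partner A at B3LYP-D3(BJ)/def2-SVP, 4.1 eV. What does it cost to bend each partner into shape, and what is returned once they interact? The 24.4 kcal/mol of electronic energy to distort partner A, the 13.1 kcal/mol of electronic energy to distort partner B and the electronic interaction energy of -19.9 kcal/mol between them add up to the barrier of 17.6 kcal/mol in electronic energy above the separated molecules at B3LYP-D3(BJ)/def2-SVP in the gas phase. Where does the step end? It closes with a -95.0 kcal/mol reaction energy at B3LYP-D3(BJ)/def2-TZVP//B3LYP-D3(BJ)/def2-SVP in the gas phase, in free energy (harmonic, 1 M), between the minima at the two ends of the path.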